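Start with the two molecules as drawn. In `C/[N+:4]([O-:6])=[N:2]/C(F)(F)F` the nitrogen N4 carries a methyl group and the oxygen O6, and it is double-bonded to N2, which carries a trifluoromethyl group. N4 has the formal plus charge and O6 the formal minus. In `[CH2:9]=[CH:7]OC` the carbon C7 carries a methoxy group and C9 is the methylene end of the double bond. N2-C9 forms and O6-C7 forms, while C9-C7 drops to a single bond and N2-N4 drops to a single bond. The product `CO[C@H:7]1[CH2:9][N:2](C(F)(F)F)[N:4](C)[O:6]1` has a five-membered ring made of C7, O6, N4, N2 and C9. The reacting atoms form a ring of five at the transition state, on the endo approach.

The forecaster reasoned that the methoxy group would make C9 the nucleophilic end and that the trifluoromethyl group would make N2 the electrophilic end. The forecaster thought the azoxy unit a weak dipole for want of delocalization, but that reason is mistaken, as the unit's pi electrons are delocalized over the oxygen and both nitrogens. Even with those matched ends, the forecaster expected that weakness to show in the barrier. The forecaster reasoned that two strong new single bonds would replace the carbon-carbon pi bond and a weak nitrogen-nitrogen pi bond. The weak nitrogen-oxygen and nitrogen-nitrogen single bonds of the new ring should hold the gain back, so the reaction should give off energy, though not an enormous amount.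

So how high is the climb? As a convention for what comes, barriers are counted from the separated molecules; unless something else is named they are given in electronic energy, in the gas phase, at ωB97M-V/def2-TZVP//B3LYP-D3(BJ)/def2-SVP. The calculation starts from a barrier in electronic energy above the separated molecules at ωB97M-V/def2-TZVP//B3LYP-D3(BJ)/def2-SVP in the gas phase that comes to 22.7 kcal/mol. The blind forecast of 22.0 kcal/mol for the barrier in electronic energy above the separated molecules at ωB97M-V/def2-TZVP//B3LYP-D3(BJ)/def2-SVP in the gas phase lies 0.7 kcal/mol under the calculated value and counts as a hit.

Next on the ladder stands a barrier in electronic energy with zero-point energy above the separated molecules at ωB97M-V/def2-TZVP//B3LYP-D3(BJ)/def2-SVP in the gas phase that comes to 23.7 kcal/mol. Enthalpy comes after that, with a barrier in enthalpy above the separated molecules at ωB97M-V/def2-TZVP//B3LYP-D3(BJ)/def2-SVP in the gas phase that comes to 23.0 kcal/mol. The harmonic treatment brings a barrier in free energy (harmonic, 1 atm) above the separated molecules at ωB97M-V/def2-TZVP//B3LYP-D3(BJ)/def2-SVP in the gas phase that comes to 37.0 kcal/mol. The free energy of activation is the free-energy difference between the saddle point and the starting point at a given temperature and standard state, and it is the quantity a rate depends on. Handling the low modes the Grimme way brings a barrier in free energy (low modes after Grimme, 1 atm) above the separated molecules at ωB97M-V/def2-TZVP//B3LYP-D3(BJ)/def2-SVP in the gas phase that comes to 37.3 kcal/mol. Changing the standard state ends the ladder at a barrier in free energy (low modes after Grimme, 1 M) above the separated molecules at ωB97M-V/def2-TZVP//B3LYP-D3(BJ)/def2-SVP in the gas phase that comes to 35.4 kcal/mol.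

A second starting point for the count remains. The same saddle point then stands at a barrier in electronic energy above the complex of the two partners at ωB97M-V/def2-TZVP//B3LYP-D3(BJ)/def2-SVP in the gas phase that comes to 27.4 kcal/mol. With the low modes and standard state treated as in the last step of the ladder, the count from the complex shows a barrier in free energy (low modes after Grimme, 1 M) above the complex of the two partners at ωB97M-V/def2-TZVP//B3LYP-D3(BJ)/def2-SVP in the gas phase that comes to 29.7 kcal/mol.

The overall balance of the step remains, and the computed result is a reaction energy of -30.6 kcal/mol in electronic energy between the separate, relaxed molecules of the two sides at ωB97M-V/def2-TZVP//B3LYP-D3(BJ)/def2-SVP in the gas phase. The blind forecast of -21.0 kcal/mol for the reaction energy in electronic energy between the separate, relaxed molecules of the two sides at ωB97M-V/def2-TZVP//B3LYP-D3(BJ)/def2-SVP in the gas phase lies 9.6 kcal/mol over the calculated value.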